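`O=[N+]([O-])[C:3]1=[CH:4][C@H:9](c2ccccc2)[S:6](=O)(=O)[CH2:8]1`

Two bonds have to be broken, C9-S6 and C8-S6, and none between new partners has to be made, in the reaction as drawn: `O=[N+]([O-])[C:3]1=[CH:4][C@H:9](c2ccccc2)[S:6](=O)(=O)[CH2:8]1>>O=[N+]([O-])[C:3](/[CH:4]=[CH:9]\c1ccccc1)=[CH2:8].O=[S:6]=O`. The step drawn here, read from left to right, is a cheletropic loss of sulfur dioxide from a 3-sulfolene to a diene. The reactant, `O=[N+]([O-])[C:3]1=[CH:4][C@H:9](c2ccccc2)[S:6](=O)(=O)[CH2:8]1`, holds a five-membered ring of four carbon atoms and one sulfur atom. Its ring runs from S6 to C8, from C8 to C3, from C3 to C4, from C4 to C9 and from C9 back to S6, with the double bond between C3 and C4. S6 carries two oxygen atoms, each drawn with a double bond. C8 is a methylene carbon with two hydrogens. C3 carries a nitro group, drawn with a formal positive charge on nitrogen and a formal negative charge on one oxygen. C4 has one hydrogen. C9 has one hydrogen and a phenyl group, and it is the one stereocentre of the molecule as drawn. The right side has two molecules. One is sulfur dioxide, `O=[S:6]=O`, made up of S6 and its two oxygen atoms. The other is the open-chain diene `O=[N+]([O-])[C:3](/[CH:4]=[CH:9]\c1ccccc1)=[CH2:8]`, whose four-carbon chain runs C8, C3, C4, C9. In this chain C3-C8 rises to a double bond, C9-C4 rises to a double bond, and C4-C3 drops to a single bond. C8 is now a methylene end. C9 is no longer a stereocentre, and across C9-C4 the phenyl group and C3 are drawn cis, the Z geometry. By reaction energy is meant the difference between the separate, relaxed molecules of the two sides; all energies are electronic energies in the gas phase; both levels are run on one set of geometries, from B3LYP-D3(BJ)/def2-SVP. The reaction energy of this step is 8.1 kcal/mol at B3LYP-D3(BJ)/def2-SVP, 12.1 kcal/mol at B3LYP-D3(BJ)/def2-TZVP: a shift of +4.0 kcal/mol. Within the class, over 493 counted steps, the median shift is +4.1 kcal/mol, with eight of ten between +2.3 kcal/mol and +5.6 kcal/mol; this step, one of those counted, lies inside that span. For a further step of this class, the class's rule gives its reaction energy at B3LYP-D3(BJ)/def2-TZVP as the one at B3LYP-D3(BJ)/def2-SVP plus 4.1 kcal/mol, with a margin of 1.8 kcal/mol, as far as that span reaches from the median; the margin tells how well the one level can stand in for the other in this class, not how accurate either is. On this step: 8.1 kcal/mol plus 4.1 kcal/mol gives 12.2 kcal/mol; the value computed at B3LYP-D3(BJ)/def2-TZVP is 12.1 kcal/mol; the difference, 0.1 kcal/mol, is inside the margin.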